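I begin with what the forecaster could see: the structures, the bonds that change, the level and the medium. It could see no number from the calculation.

The step as drawn: `[C@@H]1([C@@H](C(=O)OCC)[C@H]([C@H]2[C@@H]([C@H]3OC(O[C@H]3O2)(C)C)OCc2ccccc2)[CH:7][NH:1]1)c1c(Cl)ccc(Cl)c1.[CH:9](C(OC)=O)=[CH2:5]>>CCOC(=O)[C@H]1[C@H]([C@H]2[C@@H]([C@@H]3[C@@H](OC(O3)(C)C)O2)OCc2ccccc2)[C@H:7]([NH:1][C@H]1c1cc(Cl)ccc1Cl)[CH2:5][CH:9]C(OC)=O`.

The step is an addition of a carbon radical to an alkene bearing an acceptor group.

I read the drawing myself. The substrate holds a five-membered ring with one nitrogen in it. C7 sits in that ring, bonded to N1. C5 is the terminal carbon of the methyl acrylate. C9 carries the ester group. C7-C5 forms. C5-C9 falls to a single bond. In the product C9 bears the radical. I commit to that reading.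

Now the forecaster's reasoning. It reasoned that the nitrogen lone pair makes C7 strongly nucleophilic. The forecaster argued that the acrylate is electron-poor, so polar charge transfer should stabilize the transition state. The forecaster thought that the nitrogen stabilization of the radical would be partly lost. It expected the ester group to stabilize the new radical at C9. It expected a clearly exothermic step and therefore an early transition state with a long forming bond. The forecaster reasoned that the bicyclic sugar substituent near C7 would raise the barrier. It expected that substituent to make the transition state less early. It expected the barrier to have two parts: an intrinsic electronic one and the cost of soft motions lost in a tighter arrangement of the partners. From these it guessed one value for the barrier and one length for the forming bond.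

Now I turn to the calculation. Both energies and geometries were obtained with a neural network potential, OrbMol v2. I note that values are gas-phase free energy (Grimme's treatment of low modes, 298 K, 1 atm), measured from the two partners' complex.

I go to the alkene carbons. For them I have C5-C9 of length 1.33 Å at the path's start, a C5-C9 distance of 1.36 Å in the transition structure and a C5-C9 distance of 1.48 Å at the end of the path.

Next comes the ring bond at N1. I have C7-N1 of length 1.39 Å at the start of the path, a C7-N1 distance of 1.37 Å at the saddle and a C7-N1 distance of 1.47 Å at the product end.

Now the energies. The step as a whole has a reaction energy that comes to -21.2 kcal/mol from one end of the path to the other.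

How high is the climb? The computation shows a barrier that comes to 4.5 kcal/mol. The blind forecast of 8.0 kcal/mol for the barrier was 3.5 kcal/mol too high. Just one starting arrangement and conformer of the partners was followed.

One bond remains, the new one. I write down a C7-C5 distance of 1.53 Å in the path's last minimum. I set beside it a C7-C5 distance of 2.23 Å in the transition structure. The forecast of 2.31 Å for C7-C5 turned out 0.08 Å too long. The potential was trained to match ωB97M-V in def2-TZVPD.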